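`Br[C:1]#[N+:5][O-:3].CO[C@H](C)[CH:2]=[O:8]`

Two bonds have to be made here, C1-O8 and O3-C2, and the step as drawn is `Br[C:1]#[N+:5][O-:3].CO[C@H](C)[CH:2]=[O:8]>>CO[C@H](C)[C@@H:2]1[O:3][N:5]=[C:1](Br)[O:8]1`. No bond is drawn as broken outright. O8-C2 drops to a single bond from the double bond drawn on the left. C1-N5 is drawn triple on the left and double on the right. The step drawn here, read from left to right, is a 1,3-dipolar cycloaddition of a nitrile oxide to a carbonyl group.

Start with what is on the page. In `Br[C:1]#[N+:5][O-:3]` C1 carries the bromine and is joined to N5, and N5 carries O3. N5 is drawn with a plus and O3 with a minus, and the ends of this three-atom chain are C1 and O3. In `CO[C@H](C)[CH:2]=[O:8]` the aldehyde group is C2 double-bonded to O8, and C2 is joined to a stereocentre that bears a methoxy group and a methyl group. The new bonds tie C1 to O8 and O3 to C2: each end of the chain goes to one end of the carbonyl group. The product `CO[C@H](C)[C@@H:2]1[O:3][N:5]=[C:1](Br)[O:8]1` has a five-membered ring, running C2, O3, N5, C1, O8 and back to C2, with bromine still on C1 and a double bond between N5 and C1. C2 is now a stereocentre as well, bonded to O3, O8, hydrogen and the old stereocentre.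

Two things to find out: the height of the climb and the place of the transition state on the path. Conventions first. Here the level is B3LYP-D3(BJ)/def2-SVP in the gas phase, energies are told in electronic energy and a barrier is measured from the complex of the two partners, save where something else is named. By bond order is meant the Wiberg bond order in the IAO basis.

How high is the climb? The calculation finds a 14.3 kcal/mol barrier at B3LYP-D3(BJ)/def2-SVP in the gas phase, in electronic energy, above the complex of the two partners. Beside that stands a 14.8 kcal/mol barrier at ωB97M-V/def2-TZVP//B3LYP-D3(BJ)/def2-SVP in the gas phase, in electronic energy, above the complex of the two partners.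

Where does the transition state lie? The transition state lies at 42% of the stretch of the path in which the bonds change. Early or late, then? Early or late is judged here by the bond orders: on average the two forming bonds have come 29% of their way at the transition state (early under 40%, late over 60%), which makes it early; the place on the way, in per cent of the stretch, is a second measure. The path runs in one stage.

The contacts to watch are C1-O8 and O3-C2: the point at 42% of the stretch of the path in which the bonds change has an electronic energy at B3LYP-D3(BJ)/def2-SVP in the gas phase of 14.3 kcal/mol above the complex of the two partners, with 2.00 Å for C1-O8 (bond order 0.28), 2.11 Å for O3-C2 (0.30). Then the same two, C1-O8 and O3-C2: the point at 75% of that stretch has an energy of -2.6 kcal/mol, with 1.61 Å for C1-O8 (bond order 0.78), 1.81 Å for O3-C2 (0.67). Next, from the point at 75% of that stretch the energy has 29.1 kcal/mol yet to fall to the minimum at the product end of the path. For the step as a whole, the calculation gives a reaction energy of -31.7 kcal/mol at B3LYP-D3(BJ)/def2-SVP in the gas phase, in electronic energy, between the minima at the two ends of the path. This step's reaction energy is better taken from ωB97M-V/def2-TZVP, which on the same geometries gives -41.1 kcal/mol.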